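The reactant end of the path holds the two molecules on the left of `COC(=O)[CH:2]=[N+:7]=[N-:3].C[C:5]#[C:8]C(F)F>>COC(=O)[C@H:2]1[N:7]=[N:3][C:5](C)=[C:8]1C(F)F`. As drawn, from left to right, this step is a 1,3-dipolar cycloaddition of a diazo compound to an alkyne.

In the diazo compound, C2 carries a hydrogen atom and the ester group and is drawn double-bonded to N7, which holds a formal positive charge. N7 is drawn double-bonded to the terminal atom N3, which holds a formal negative charge. The alkyne has its triple bond between C8 and C5, with a methyl group on C5 and a difluoromethyl group on C8. At this end of the path, C2 and C8 share no bond, and neither do N3 and C5.

The chain C2, N7, N3 has its termini at C2 and N3, and the drawing joins these termini to the two carbon atoms of the triple bond. C2-C8 forms and N3-C5 forms, so two new bonds appear. A ring of five atoms closes, made up of C2, N7, N3, C5 and C8. In that ring C2-N7 drops to a single bond and C8-C5 drops to a double bond. N7-N3 is drawn double on both sides, and the formal charges on N7 and N3 are gone.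

Two conventions apply from here on. Energies are given in electronic energy at B3LYP-D3(BJ)/def2-SVP in the gas phase, unless something else is named, and a barrier is counted from the complex of the two partners. The bond orders are of Wiberg's kind, in the IAO basis.

Where on the path does the transition state lie? 34% of the stretch of the path in which the bonds change lies before the transition state. The pairs to watch are C2 with C8 and N3 with C5. For these pairs, 34% of the way along the stretch of the path in which the bonds change the electronic energy at B3LYP-D3(BJ)/def2-SVP in the gas phase lies 22.4 kcal/mol above the complex of the two partners; C2-C8 measures 2.22 Å (bond order 0.30), N3-C5 measures 2.27 Å (0.28).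

How high is the barrier? The calculation finds a 22.4 kcal/mol barrier in electronic energy above the complex of the two partners at B3LYP-D3(BJ)/def2-SVP in the gas phase. Beside it stands a 23.9 kcal/mol barrier in electronic energy above the complex of the two partners at ωB97M-V/def2-TZVP//B3LYP-D3(BJ)/def2-SVP in the gas phase.

In the transition-state structure the five reacting atoms form a ring, and the carbonyl group on C2 is s-trans, with its oxygen on the side of its bond to C2 away from the double bond C2-N7.

How far have the two forming bonds come at the transition state? At the transition state the two forming bonds stand, on average, at 28% of their change in bond order; under 40% counts as early and over 60% as late, so it is early; the per cent of the stretch measures something else, the place on the way. The path has a single stage.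

The same four atoms, C2, C8, N3 and C5, come up again at a second point of the stretch. 96% of the way along the stretch of the path in which the bonds change the electronic energy at B3LYP-D3(BJ)/def2-SVP in the gas phase lies 24.5 kcal/mol below the complex of the two partners; C2-C8 measures 1.56 Å (bond order 0.95), N3-C5 measures 1.56 Å (0.98). The point at 96% of that stretch is not the path's end: its energy stands 15.0 kcal/mol above the minimum at the product end of the path. Over the whole path the calculation gives a reaction energy of -39.5 kcal/mol in electronic energy between the minima at the two ends of the path at B3LYP-D3(BJ)/def2-SVP in the gas phase.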